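`N#CC[N:2]=[N+:9]=[N-:7].C/[CH:5]=[CH:6]/[N+](=O)[O-]>>C[C@H:5]1[N:7]=[N:9][N:2](CC#N)[C@@H:6]1[N+](=O)[O-]`

`N#CC[N:2]=[N+:9]=[N-:7].C/[CH:6]=[CH:5]/C>>C[C@H:6]1[N:2](CC#N)[N:9]=[N:7][C@@H:5]1C`

The pair shown is made of two reactions of a single class: from left to right as drawn, a 1,3-dipolar cycloaddition of an azide to an alkene each time.

The single change between the two structures is the group on C6: a nitro group in the nitro member, a methyl group in the methyl member. On the left-hand side of each reaction stand two separate molecules. One is the same azide in both members, a chain of the three nitrogen atoms N2, N9 and N7 with a cyanomethyl group on N2. The other is an alkene with its double bond between C5 and C6 and a methyl group on C5. On the right-hand side stands one molecule, built around a ring of five atoms: N2, N9, N7, C5 and C6. This ring holds two bonds that the left-hand side lacks, N2-C6 and N7-C5. C5-C6 and N2-N9, both double on the left, each drops to a single bond, and the formal charges on N9 and N7 are gone. The changed group sits directly on an atom whose bonds change: on the left-hand side on C6 of the alkene, on the right-hand side on C6 as a ring atom bonded to N2.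

Two reaction energies within 1.0 kcal/mol of each other are too close to call; otherwise the more negative one is named as the lower; neither the kind of energy nor the medium changes: each number is an electronic reaction energy in the gas phase; structures are not part of the comparison: reactants and products are those optimised at B3LYP-D3(BJ)/def2-SVP for both levels; either member's reaction energy is a difference between the separate, relaxed molecules of the two sides: right-hand side less left-hand side.

The nitro member has a reaction energy of -30.6 kcal/mol at B3LYP-D3(BJ)/def2-SVP, the methyl member one of -32.5 kcal/mol, so that the methyl member lies 1.9 kcal/mol lower.

At B3LYP-D3(BJ)/def2-TZVP the reaction energy of the nitro member is -23.2 kcal/mol and that of the methyl member -26.3 kcal/mol; the difference comes to 3.1 kcal/mol, and the lower value belongs to the methyl member.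

Run the methyl member's reaction forwards and the nitro member's backwards, on paper: the energy of that exchange is the methyl member's reaction energy less the nitro member's.

The shifts from B3LYP-D3(BJ)/def2-SVP to B3LYP-D3(BJ)/def2-TZVP are +7.4 kcal/mol (the nitro member) and +6.2 kcal/mol (the methyl member); with its sign, the difference is -1.9 kcal/mol before and -3.1 kcal/mol after the change, 1.2 kcal/mol apart.

For this class the count runs over 490 pairs, which draw on 505 reactions: a pair's difference changes by a median of 0.4 kcal/mol, against 6.8 kcal/mol for a reaction energy alone, both as sizes; in eight pairs out of ten the change is 0.9 kcal/mol or less; a lower member can be named at B3LYP-D3(BJ)/def2-SVP in 350 pairs: at B3LYP-D3(BJ)/def2-TZVP the same member is lower in 299, the other in 1, and the call is too close in 50; this pair is part of that count.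

For one more pair from the class, estimate the difference at B3LYP-D3(BJ)/def2-TZVP by the one at B3LYP-D3(BJ)/def2-SVP; eight times out of ten the two lie within 0.9 kcal/mol; the ranking is kept in 299 of 350 ranked pairs; for a single reaction energy the median shift is 6.8 kcal/mol, two times the difference's 0.4 kcal/mol or more; the accuracy of either level is not what these counts test.

This pair: a change of 1.2 kcal/mol in the difference, outside the 0.9 kcal/mol that covers eight pairs in ten; at B3LYP-D3(BJ)/def2-SVP as at B3LYP-D3(BJ)/def2-TZVP, the lower reaction energy belongs to the methyl member.

How often such an estimate holds was counted on some computed cases of the class; for further cases it may hold less often.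

The reaction energies are better taken from ωB97M-V/def2-TZVP, which on the same geometries gives -33.3 kcal/mol for the nitro member and -35.9 kcal/mol for the methyl member.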